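`O=[C:5]=[CH:8]Br.FC(F)(F)C=[C:1]=[O:7]`

Two bonds must be made and two double bonds must become single: C8-C1 forms, C5-O7 forms, C8-C5 drops to a single bond and C1-O7 drops to a single bond. All four changes belong to the reaction `O=[C:5]=[CH:8]Br.FC(F)(F)C=[C:1]=[O:7]>>O=[C:5]1[C@H:8](Br)/[C:1](=C/C(F)(F)F)[O:7]1`. One reactant is bromoketene, `O=C=CBr`, labelled `O=[C:5]=[CH:8]Br`. Its central carbon is C5, which also carries a doubly bonded oxygen without a label. Its terminal carbon is C8, which carries one hydrogen and the bromine atom. The other reactant is trifluoromethylketene, `O=C=CC(F)(F)F`, labelled `FC(F)(F)C=[C:1]=[O:7]`. Its central carbon is C1, doubly bonded to O7. The second carbon of its chain has no label and stands next to C1, and it carries one hydrogen and the trifluoromethyl group. The bromine therefore sits directly on a reacting atom, whereas the trifluoromethyl group sits on the neighbour of one. Bromoketene reacts across its carbon-carbon double bond, and trifluoromethylketene across its carbon-oxygen double bond. The product is `O=C1O/C(=C\C(F)(F)F)[C@H]1Br`, labelled `O=[C:5]1[C@H:8](Br)/[C:1](=C/C(F)(F)F)[O:7]1`. It contains a four-membered ring of three carbons and one oxygen. Going round that ring, the atoms are C5, C8, C1 and O7. In the product, C5 is a carbonyl carbon that still holds its unlabelled oxygen outside the ring. C8 is a ring carbon that still bears its hydrogen and the bromine, and it is drawn with a defined configuration. C1 keeps its double bond to the unlabelled carbon, now exocyclic to the ring. That carbon retains its hydrogen and the trifluoromethyl group, which thus ends up outside the ring, at the end of the exocyclic double bond. A card of this reaction's class is counted over 35 reactions that we have computed ourselves, each with a path that joins its two ends; each is, as drawn, a [2+2] cycloaddition of two ketenes to a 4-alkylidene beta-lactone (the diketene type); all of them pair two monosubstituted ketenes, lie outside the larger kinds of varied group among these, and have 11 to 14 non-hydrogen atoms in all. Energies are electronic energies at ωB97M-V/def2-TZVP//B3LYP-D3(BJ)/def2-SVP in the gas phase; a barrier counts from the separated molecules. The card's barriers have a median of 18.5 kcal/mol; eight of ten lie between 11.2 kcal/mol and 25.5 kcal/mol. As an estimate for a member left out, the median of the others has a mean absolute error of 4.8 kcal/mol; for 26% of the members it lies within two kcal/mol. Left out in its turn, this reaction is given 18.9 kcal/mol. The calculation gives a barrier of 16.1 kcal/mol. Against the card's middle eight tenths this barrier lies inside the span. The estimate missed by 2.8 kcal/mol, too high; that is smaller than the card's mean error of 4.8 kcal/mol. At the saddle point, C8-C1: between 1.63 Å and 1.89 Å in eight of ten of the card's reactions, 1.71 Å by the card's estimate, 1.77 Å in the calculation; C5-O7: between 2.35 Å and 2.48 Å in eight of ten of the card's reactions, 2.41 Å by the card's estimate, 2.48 Å in the calculation. As judged by how far its bonds have changed, the saddle point is early.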